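Look first at what the forecaster had in front of it: the structures and the bonds that change. What did it lack? Every number of the calculation. You get the same view: `n1(ncc2c1CCOC12CC[N:8](CCC(C)=C)CC1)-c1ccccc1.C(=O)(NC)[CH2:6][Cl:5]>>C=C(C)CC[N@+:8]1([CH2:6]C(=O)NC)CC[C@]2(CC1)OCCc1c2cnn1-c1ccccc1.[Cl-:5]`. The step is an SN2 attack on an alkyl halide by a tertiary amine.

Read the drawing with me. N8 is the ring nitrogen, and it bears three carbon substituents, one of them a chain ending in an alkene. C6 is a methylene carbon between Cl5 and the amide carbonyl. N8-C6 forms and C6-Cl5 breaks, and on the product side you have a cation with a positive N8, plus chloride.

How high would the barrier be? The forecaster reasoned that two neutral partners must separate charge at the saddle point. It thought N8 a fairly nucleophilic amine, which should help. The forecaster judged that the ring and the chain at N8 would cost some energy on approach. The forecaster expected the amide carbonyl to be the strongest help, by making C6 more electrophilic. The amide hydrogen might also lean toward the departing chloride. The two partners should be fairly well bound to each other beforehand, and the forecaster reasoned that losing part of that binding would raise the barrier.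

And the lengths? The forecaster reasoned that separating charge would demand clear stretching of C6-Cl5 at the transition state. N8-C6 should remain clearly longer there than in the product. The forecaster argued that carbonyl activation and the groups around N8 would prevent a shorter contact.

Now to the calculation. How high is the climb? Gas-phase electronic energy is meant, measured from the two partners' complex, where nothing else is named. Both energies and geometries are those of a neural network potential named OrbMol v2. The step has a barrier of 27.7 kcal/mol. The blind guess of 23.0 kcal/mol for the barrier ended up 4.7 kcal/mol too low. A single initial conformer underlies the barrier.

What does the saddle point look like? The optimised structure shows an angle N8-C6-Cl5 of 170° at the saddle point. GFN2-xTB provided both the charges and the Wiberg bond orders. The two changing bonds carry an N8-C6 bond order of 0.36 at the transition state and a C6-Cl5 bond order of 0.49.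

Take the bond that breaks. You find C6-Cl5 of length 1.79 Å at the reactant end and C6-Cl5 measuring 2.32 Å at the saddle point. The forecast of 2.35 Å for C6-Cl5 turned out 0.03 Å too long.

What about the new bond? The computed structures give N8-C6 of length 1.51 Å at the path's product end and N8-C6 measuring 2.03 Å at the transition state. The guess of 2.02 Å for N8-C6 lay 0.01 Å too short. The potential mimics ωB97M-V in def2-TZVPD.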